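`CC/[CH:6]=[CH:5]/[CH2:4][Se@@:3](C)=[O:7]`

The selenium atom Se3 of the reactant carries a methyl group, the oxygen O7 and the methylene carbon C4. C4 is joined to the alkene carbon C5, which bears one hydrogen and is doubly bonded to C6; C6 bears one hydrogen and the ethyl group. O7 is bonded to Se3 alone, by a double bond as drawn, and C5 stands between C4 and C6 in the chain. As drawn, the change is `CC/[CH:6]=[CH:5]/[CH2:4][Se@@:3](C)=[O:7]>>CC[C@@H:6]([CH:5]=[CH2:4])[O:7][Se:3]C`. As drawn, from left to right, this step is a [2,3]-sigmatropic rearrangement of an allylic sulfoxide or selenoxide (the Mislow-Evans type). In the structure on the right, O7 links C6 and Se3, C6 carries the ethyl group, a hydrogen, O7 and a vinyl group made of C5 and C4, and Se3 keeps its methyl group. Se3 is drawn with a defined configuration on the left, C6 on the right. Reading the two sides against each other, C6-O7 forms and C4-Se3 breaks. C5-C4 rises to a double bond, C6-C5 drops to a single bond, and Se3-O7 drops to a single bond. The methyl group on selenium and the ethyl group on C6 stay on their atoms.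

Barriers are counted from the minimum at the reactant end of the path; unless something else is named they are given in electronic energy, in the gas phase, at B3LYP-D3(BJ)/def2-SVP. The bond orders are of Wiberg's kind, in the IAO basis. The two bonds to follow along the path are the drawn ones: O7 has to reach C6, and Se3 has to part from C4. For C6-O7 and C4-Se3, the calculation finds that at 26% of the stretch of the path in which the bonds change the electronic energy at B3LYP-D3(BJ)/def2-SVP in the gas phase is 5.4 kcal/mol above the minimum at the reactant end of the path, with C6-O7 at 2.38 Å (bond order 0.15), C4-Se3 at 2.27 Å (0.61).

Where does the transition state lie? The transition state lies at 46% of the stretch of the path in which the bonds change. At that saddle point the reacting atoms C6, C5, C4, Se3 and O7 form a ring of five atoms. How high does it stand? The climb comes out as a barrier of 7.4 kcal/mol in electronic energy above the minimum at the reactant end of the path at B3LYP-D3(BJ)/def2-SVP in the gas phase, beside a barrier of 15.1 kcal/mol in electronic energy above the minimum at the reactant end of the path at ωB97M-V/def2-TZVP//B3LYP-D3(BJ)/def2-SVP in the gas phase. How far have the bond changes come there? Judged by how far the bond changes have come at the transition state, 38% on average (under 40% early, over 60% late), the transition state is early; the per cent of the stretch says where it lies on the way, which is another measure. Along the path the bonds change in one stage.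

Attention returns to C6-O7 and C4-Se3, where at 50% of the stretch of the path in which the bonds change the electronic energy at B3LYP-D3(BJ)/def2-SVP in the gas phase is 7.3 kcal/mol above the minimum at the reactant end of the path, with C6-O7 at 2.09 Å (bond order 0.35), C4-Se3 at 2.53 Å (0.38). At 50% of that stretch the path is not yet at its end: the energy there lies 25.7 kcal/mol above the minimum at the product end of the path. The step has a -18.4 kcal/mol reaction energy in electronic energy between the minima at the two ends of the path at B3LYP-D3(BJ)/def2-SVP in the gas phase.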